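The exam question: how far does the barrier of this step differ from level to level of theory?

At the saddle point of the step `CCC/[C:9](C)=[S+:7]/[O-:1].c1ccc([C:8]#[CH:4])nc1>>CCC[C@:9]1(C)[S:7][O:1][CH:4]=[C:8]1c1ccccn1`, the reacting atoms form a ring of five atoms: C9, S7, O1, C4 and C8. The step drawn here, read from left to right, is a 1,3-dipolar cycloaddition of a sulfine (a thiocarbonyl oxide) to an alkyne. On the left, C9 carries a methyl group and a propyl group and is double-bonded to S7, which bears a positive formal charge and is joined to O1, which bears a negative one. In the partner, C8 carries the pyridine ring, C4 carries the hydrogen, and a triple bond joins them. Two bonds form, C9-C8 and O1-C4. C9-S7 drops to a single bond, and C8-C4 drops to a double bond.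

The saddle point and the minima on both sides were optimised at B3LYP-D3(BJ)/def2-SVP in gas phase, and every other level named below is a single point on those geometries. How high is the barrier at the level of the geometry? What does each other level do to that barrier? And what is the reaction energy at each of them?

For the answer, what follows is electronic energy at B3LYP-D3(BJ)/def2-SVP in the gas phase wherever nothing else is named, with each barrier counted from the separated molecules. The shifts come first, one level at a time. Begin with a level that shares the basis set of the geometry's own level: in electronic energy in the gas phase, the change from B3LYP-D3(BJ)/def2-SVP to B3LYP/def2-SVP//B3LYP-D3(BJ)/def2-SVP raises the barrier, counted from the separated molecules, by 11.5 kcal/mol. A change of basis set comes next: in electronic energy in the gas phase, the change from B3LYP-D3(BJ)/def2-SVP to B3LYP-D3(BJ)/6-31G(d)//B3LYP-D3(BJ)/def2-SVP moves the barrier, counted from the separated molecules, by 0.0 kcal/mol, which counts as about the same. Then comes another functional on the original basis set: in electronic energy in the gas phase, the change from B3LYP-D3(BJ)/def2-SVP to PBE0-D3(BJ)/def2-SVP//B3LYP-D3(BJ)/def2-SVP moves the barrier, counted from the separated molecules, by 0.7 kcal/mol, which counts as about the same. The last level differs from the geometry's own in functional and in basis set: in electronic energy in the gas phase, the change from B3LYP-D3(BJ)/def2-SVP to M06-2X/def2-TZVP//B3LYP-D3(BJ)/def2-SVP raises the barrier, counted from the separated molecules, by 12.4 kcal/mol.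

What are the barriers themselves, in the same order of levels? The starting value is a barrier in electronic energy above the separated molecules at B3LYP-D3(BJ)/def2-SVP in the gas phase that comes to 9.0 kcal/mol. For the level that shares the basis set, the calculation gives a barrier in electronic energy above the separated molecules at B3LYP/def2-SVP//B3LYP-D3(BJ)/def2-SVP in the gas phase that comes to 20.4 kcal/mol. The change of basis set brings a barrier in electronic energy above the separated molecules at B3LYP-D3(BJ)/6-31G(d)//B3LYP-D3(BJ)/def2-SVP in the gas phase that comes to 9.0 kcal/mol. With the other functional on the original basis set comes a barrier in electronic energy above the separated molecules at PBE0-D3(BJ)/def2-SVP//B3LYP-D3(BJ)/def2-SVP in the gas phase that comes to 8.3 kcal/mol. The last of the five is a barrier in electronic energy above the separated molecules at M06-2X/def2-TZVP//B3LYP-D3(BJ)/def2-SVP in the gas phase that comes to 21.3 kcal/mol.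

Now the reaction energies, level by level in that order. The geometry's own level yields a reaction energy in electronic energy between the separate, relaxed molecules of the two sides at B3LYP-D3(BJ)/def2-SVP in the gas phase that comes to -63.8 kcal/mol. Next stands a reaction energy in electronic energy between the separate, relaxed molecules of the two sides at B3LYP/def2-SVP//B3LYP-D3(BJ)/def2-SVP in the gas phase that comes to -54.0 kcal/mol. Then comes a reaction energy in electronic energy between the separate, relaxed molecules of the two sides at B3LYP-D3(BJ)/6-31G(d)//B3LYP-D3(BJ)/def2-SVP in the gas phase that comes to -62.1 kcal/mol. The fourth entry is a reaction energy in electronic energy between the separate, relaxed molecules of the two sides at PBE0-D3(BJ)/def2-SVP//B3LYP-D3(BJ)/def2-SVP in the gas phase that comes to -70.8 kcal/mol. Last comes a reaction energy in electronic energy between the separate, relaxed molecules of the two sides at M06-2X/def2-TZVP//B3LYP-D3(BJ)/def2-SVP in the gas phase that comes to -49.6 kcal/mol.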